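`C/[C:2](CC#N)=[S+:7]\[O-:5].N#C[C:4]#[C:3]C#N`

Begin with a ring of five reacting atoms: C2, S7 and O5 from one molecule, C3 and C4 from the other. Which bonds change in it? Read the reaction as drawn: `C/[C:2](CC#N)=[S+:7]\[O-:5].N#C[C:4]#[C:3]C#N>>C[C@:2]1(CC#N)[S:7][O:5][C:3](C#N)=[C:4]1C#N`.

As drawn, from left to right, this step is a 1,3-dipolar cycloaddition of a sulfine (a thiocarbonyl oxide) to an alkyne.

On the left, C2 carries a methyl group and a cyanomethyl group and is doubly bonded to S7, which bears O5. In the partner, C3 and C4 each carry a cyano group. Across the ring, C2-C4 forms and O5-C3 forms. C2-S7 drops to a single bond. The triple bond C4-C3 stands as a double bond in the drawn product.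

How high is the climb to the saddle point of this step? Is that one number or several? And where do you start counting?

Fix the convention: the level is ωB97M-V/def2-TZVP//B3LYP-D3(BJ)/def2-SVP in the gas phase and the energies are given in electronic energy, unless something else is named; a barrier is counted from the separated molecules. For this saddle point the calculation gives a barrier in electronic energy above the separated molecules at ωB97M-V/def2-TZVP//B3LYP-D3(BJ)/def2-SVP in the gas phase that comes to 19.3 kcal/mol.

Now go through the kinds of energy, one at a time. Zero-point energy is the vibrational energy that a molecule keeps even in its lowest vibrational level. Include it, and you have a barrier in electronic energy with zero-point energy above the separated molecules at ωB97M-V/def2-TZVP//B3LYP-D3(BJ)/def2-SVP in the gas phase that comes to 19.8 kcal/mol. Next on the ladder is enthalpy, with a barrier in enthalpy above the separated molecules at ωB97M-V/def2-TZVP//B3LYP-D3(BJ)/def2-SVP in the gas phase that comes to 19.2 kcal/mol.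

And free energy? The harmonic treatment yields a barrier in free energy (harmonic, 1 atm) above the separated molecules at ωB97M-V/def2-TZVP//B3LYP-D3(BJ)/def2-SVP in the gas phase that comes to 31.4 kcal/mol. Turn to the low modes, and you meet a barrier in free energy (low modes after Grimme, 1 atm) above the separated molecules at ωB97M-V/def2-TZVP//B3LYP-D3(BJ)/def2-SVP in the gas phase that comes to 31.8 kcal/mol.

Last on the ladder comes the standard state. Harmonic modes now give a barrier in free energy (harmonic, 1 M) above the separated molecules at ωB97M-V/def2-TZVP//B3LYP-D3(BJ)/def2-SVP in the gas phase that comes to 29.6 kcal/mol. With the low modes treated as before, you read a barrier in free energy (low modes after Grimme, 1 M) above the separated molecules at ωB97M-V/def2-TZVP//B3LYP-D3(BJ)/def2-SVP in the gas phase that comes to 29.9 kcal/mol.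

So far, every count began at the separated molecules. Where else can it begin? The other start gives you a barrier in electronic energy above the complex of the two partners at ωB97M-V/def2-TZVP//B3LYP-D3(BJ)/def2-SVP in the gas phase that comes to 24.1 kcal/mol. The free-energy count from there brings a barrier in free energy (low modes after Grimme, 1 atm) above the complex of the two partners at ωB97M-V/def2-TZVP//B3LYP-D3(BJ)/def2-SVP in the gas phase that comes to 25.3 kcal/mol.

How far apart do the two zeros lie? Counted from the complex of the two partners the barrier in electronic energy at B3LYP-D3(BJ)/def2-SVP in the gas phase is 7.7 kcal/mol higher than counted from the separated molecules. One caution: in a basis of this size each partner borrows the other's basis functions once the two are close, which lowers the complex and the transition state by a few kcal/mol against the separated molecules (basis-set superposition).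

Where does the step lead? The step has a reaction energy of -49.5 kcal/mol in electronic energy between the minima at the two ends of the path at B3LYP-D3(BJ)/def2-SVP in the gas phase. The calculation finds a reaction energy of -46.6 kcal/mol in electronic energy between the minima at the two ends of the path at ωB97M-V/def2-TZVP//B3LYP-D3(BJ)/def2-SVP in the gas phase.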